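State which bonds change in `O=[C:8]([CH:5]=[N+:9]=[N-:7])[CH2:6]C(F)F>>[N:7]#[N:9].O=[C:8]=[CH:5][CH2:6]C(F)F` and how high the barrier of this step is.

One bond forms and two break: C6-C5 forms, C6-C8 breaks and C5-N9 breaks. Two further bonds change their order: C8-C5 rises to a double bond and N9-N7 rises to a triple bond.

The structures show how these changes belong together. In the reactant `O=[C:8]([CH:5]=[N+:9]=[N-:7])[CH2:6]C(F)F`, C8 is the carbonyl carbon: it carries the oxygen and is joined to C5 and C6. C5 bears one hydrogen atom and has a double bond to N9, and N9 has a double bond to N7. N9 carries a formal positive charge and N7 a formal negative charge. C6 is a methylene carbon that carries the difluoromethyl group.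

Now compare the two sides of the reaction. N9 and N7 leave as dinitrogen, `N#N`, a neutral molecule with no formal charges. C6 leaves C8 and ends on C5, taking the difluoromethyl group with it. The fluorine atoms and their carbon appear in no changing bond. The oxygen stays on C8, and C5 keeps its hydrogen atom, which gives the ketene `O=C=CCC(F)F`.

Counting bonds at each carbon checks this reading. C5 has four bonds on both sides: the double bond to N9 is lost, and C6-C5 and the added bond of C8-C5 take its place. C8 also has four on both sides, giving up C6 and gaining the added bond to C5. C6 exchanges C8 for C5 and keeps its count of four. All these changes belong to the same step, and what remains is the height of its saddle point.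

No structure was relaxed in a solvent: each number there rests on single points at the gas-phase geometries and is set against the gas phase; energies are electronic, at B3LYP-D3(BJ)/def2-SVP, the barrier counted from the minimum at the reactant end of the path; 0.5 kcal/mol or less counts as about the same.

The calculation gives this step a barrier of 44.6 kcal/mol in the gas phase.

With the conductor-like model, acetonitrile raises the barrier by 0.3 kcal/mol; toluene raises it by 0.1 kcal/mol: both count as about the same as in the gas phase.

With SMD, acetonitrile raises the barrier by 0.9 kcal/mol; toluene raises it by 1.1 kcal/mol.

The two continuum models part most for toluene: SMD gives a barrier 1.0 kcal/mol higher than the conductor-like model.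

The charges are IAO charges.

The labelled atoms are C5, C6, C8, N7 and N9 as drawn: at them C6-C5 forms, C6-C8 and C5-N9 break, C8-C5 rises to a double bond and N9-N7 rises to a triple bond.

At the transition state the labelled atoms bear 0.35 e less charge, signs aside, than at the reactant end of the path.

Take 100 steps computed alike whose labelled atoms bear over 0.10 e less charge, signs aside, at the transition state: acetonitrile in the conductor-like model lowers the barrier in 31 of them, leaves it about the same in 36 and raises it in 33; this step is among the 36 with about the same barrier; in SMD acetonitrile raises this step's barrier. With the geometries unchanged, a better level, ωB97M-V/def2-TZVP, gives this step a gas-phase barrier of 34.1 kcal/mol.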